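What could the forecaster see, and what could it not? It had the drawn structures, the bonds that change, the level and the medium. It had no energy, no length and no bond order from the calculation. The step as drawn is `COB(OC)[C:6]1=[CH:10][C@H:4]2[O:11][C:9](=O)[C@:1]1(C(F)(F)F)[CH:8]=[CH:2]2>>O=[C:9]=[O:11].COB(OC)[c:6]1[c:1](C(F)(F)F)[cH:8][cH:2][cH:4][cH:10]1`. The step drawn here, read from left to right, is a retro-Diels-Alder loss of carbon dioxide from the bicyclic adduct of a 2-pyrone and an alkyne.

What do the structures alone show? C1 carries the trifluoromethyl group, and C6 carries the boron atom with its two methoxy groups. C6-C10 and C8-C2 are drawn as double bonds. A bridge of C9 and O11 spans C1 and C4, and C9 is the carbonyl carbon. Two bonds break, C1-C9 and C4-O11. C9 and O11 leave with the carbonyl oxygen as carbon dioxide, while C1, C6, C10, C4, C2 and C8 remain as a benzene ring.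

From these structures the forecaster reasoned that the two products should come out of the bridged framework with a large gain in energy, so the saddle point should lie early. It reasoned that C1 could carry partial negative character beside the trifluoromethyl group and the boron-bearing alkene. It thought that C9 would take on the character of a carboxylate carbon on its way to carbon dioxide. Breaking C4-O11 early would put positive character on a secondary carbon, which the forecaster mistakenly took to have no stabilizing group; C4 is in fact doubly allylic. The forecaster expected C1-C9 to be considerably more stretched than C4-O11 at the saddle point, and expected C4-O11 to stay close to its normal ester value. The forecaster judged that losing carbon dioxide from the bridge should demand real thermal activation, and that forming the benzene ring should ease it.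

Each of these points needs a number, and the first thing to establish is the stretch of each breaking bond. The path takes the carbon-carbon bond from a C1-C9 distance of 1.56 Å at the reactant end of the path to a C1-C9 distance of 1.77 Å at the transition state. The forecast of 2.35 Å for C1-C9 came out 0.58 Å too long. The carbon-oxygen bond goes from a C4-O11 distance of 1.47 Å at the reactant end of the path to a C4-O11 distance of 1.92 Å at the transition state. The forecast of 1.95 Å for C4-O11 came out 0.03 Å too long, which counts as a hit. But the expectation that C1-C9 would be the more stretched bond, with C4-O11 close to its normal ester value, did not hold: C4-O11 has stretched further.

A length leaves one question open: how much of each bond is left at that point? By bond order is meant the Wiberg bond order in the IAO basis, by charge the IAO charge, at B3LYP-D3(BJ)/def2-SVP. The saddle point has a C1-C9 bond order of 0.63 at the transition state and a C4-O11 bond order of 0.44. In the ring it has a C8-C2 bond order of 1.72 and a C6-C10 bond order of 1.68. Expressed as progress, C1-C9 has made 29% of its change in bond order, and C4-O11 has made 50% of its change in bond order. At the transition state, C4-O11 is further along than C1-C9. How many stages does the path have? The path runs in one stage. Where on that path does the saddle point stand? The two breaking bonds have made 39% of their change in bond order on average at the transition state. The blind forecast that the transition state would be early holds: the saddle point is early.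

What remains is the energy. The level is ωB97X-D/def2-SVP//B3LYP-D3(BJ)/def2-SVP in the gas phase and the energies are given in free energy (harmonic, 1 atm), unless something else is named; a barrier is counted from the reactant at its lowest located minimum. For the overall balance of the step, the calculation gives a reaction energy of -57.7 kcal/mol in free energy (harmonic, 1 atm) between the separate, relaxed molecules of the two sides at ωB97X-D/def2-SVP//B3LYP-D3(BJ)/def2-SVP in the gas phase. Can the surrounding medium move the climb? Going from the gas phase to the SMD (solvation model based on density) continuum model of acetonitrile at B3LYP-D3(BJ)/def2-SVP, in electronic energy, moves the barrier, counted from the reactant at its lowest located minimum, by 0.8 kcal/mol, which counts as about the same. Going from the gas phase to the SMD (solvation model based on density) continuum model of toluene at B3LYP-D3(BJ)/def2-SVP, in electronic energy, moves the barrier, counted from the reactant at its lowest located minimum, by 0.4 kcal/mol, which counts as about the same. And how high is the climb itself, level by level? With the saddle point and the minima on both sides kept as optimised at B3LYP-D3(BJ)/def2-SVP, the barrier in free energy (harmonic, 1 atm) above the reactant at its lowest located minimum in the gas phase comes to 12.4 kcal/mol at B3LYP-D3(BJ)/def2-SVP, 11.1 kcal/mol at B3LYP-D3(BJ)/def2-TZVP, 15.9 kcal/mol at ωB97X-D/6-311+G(d,p), 16.5 kcal/mol at ωB97X-D/def2-TZVP and 17.5 kcal/mol at ωB97X-D/def2-SVP. The blind forecast of 26.0 kcal/mol for the barrier in free energy (harmonic, 1 atm) above the reactant at its lowest located minimum at ωB97X-D/def2-SVP//B3LYP-D3(BJ)/def2-SVP in the gas phase came out 8.5 kcal/mol too high.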